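At the reactant end of the path, before any bond has started to change, there is one molecule: an acyl azide built on a benzene ring. The step as drawn is `CCCc1ccc[c:1]([C:9](=O)[N:8]=[N+:3]=[N-:2])c1>>CCCc1ccc[c:1]([N:8]=[C:9]=O)c1.[N:3]#[N:2]`. As drawn, from left to right, this step is a Curtius rearrangement.

In the reactant, `CCCc1ccc[c:1]([C:9](=O)[N:8]=[N+:3]=[N-:2])c1`, the ring carbon C1 carries the carbonyl carbon C9. Besides its double bond to the carbonyl oxygen, C9 has a single bond to N8. N8 is the inner end of a chain of three nitrogen atoms, N8, N3 and N2, drawn with a double bond between each neighbouring pair. N3 bears a formal positive charge and the terminal atom N2 a formal negative charge. C1 is also bonded to two ring carbons, and each of these bears a hydrogen atom. A propyl group, a straight chain of three carbon atoms, stands on the ring meta to C1. It sits on none of the reacting atoms, and neither C9 nor any of the three nitrogen atoms carries a further substituent.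

Two molecules stand on the right of the arrow. In the aryl isocyanate `CCCc1ccc[c:1]([N:8]=[C:9]=O)c1`, C1 is bonded to N8, and N8 is bonded to C9, which keeps its oxygen. The ring and the propyl group are drawn alike on both sides. The second product, `[N:3]#[N:2]`, is dinitrogen, made of N3 and N2, and the formal charges of the azide are gone.

Reading the two sides against each other gives the bond changes. C1-N8 forms, a new bond between the ring carbon and the inner nitrogen. C1-C9 breaks, which detaches the carbonyl carbon from the ring. N8-N3 breaks, which releases the two outer nitrogen atoms as one molecule. C9-N8 rises to a double bond, and N3-N2 rises to a triple bond. Thus C1 exchanges C9 for N8 as its substituent atom, while N8 stays bonded to C9. All of these changes belong to the same step.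

Energies are electronic, at B3LYP-D3(BJ)/def2-SVP in the gas phase, counted from the minimum at the reactant end of the path; how far a bond has come means the share made of its change in Wiberg bond order between the path's two ends. The step has a barrier of 40.9 kcal/mol and a reaction energy of -46.1 kcal/mol. The saddle point in numbers: C1-N8 2.12 Å (bond order 0.18), C1-C9 1.56 Å (bond order 0.80) and N8-N3 1.75 Å (bond order 0.53). The 165 steps of its class, computed alike, have a median of 35% for how far the three forming and breaking bonds have come at the saddle point, and eight of ten lie between 33% and 36%; here it is 34% on the mean: this step lies at the lower edge of that span, within a point of its end. These steps split at their median reaction energy, -47.7 kcal/mol: the more downhill half has its saddle points at a median of 35%, the other half at 35%: within a point of each other: in this class the two halves do not part; this step is of the less downhill half. From class to class: of the 87 classes computed alike, the third whose median reaction energies are the most downhill (-107.9 kcal/mol to -31.5 kcal/mol) has its classes' saddle points at a median of 27%, the middle third 39%, the third at the uphill end (-9.5 kcal/mol to +39.7 kcal/mol) 51%; this step's class, at -47.7 kcal/mol, is of the first third; for related steps textbooks know this direction, the more downhill the earlier the saddle point, as the Hammond postulate. In this step's class the bonds have come within 2 points of the class's median in eight of ten or more of the steps: so much to allow for on a next step of the class. On the same geometries the more reliable ωB97M-V/def2-TZVP gives this step a barrier of 31.8 kcal/mol and a reaction energy of -54.1 kcal/mol. At ωB97M-V/def2-TZVP the median reaction energy for this step's class would be about -56 kcal/mol in place of -47.7 kcal/mol.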